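`[CoH:5]<-1(<-[C-]#[O+])(<-[CH2:4]=[CH:1]1[C@H]1OC(=O)N[C@@H]1c1ccc(cc1)OC)(<-[C-]#[O+])<-[P:3](C)(C)C`

We start with a vinyl group on an oxazolidinone ring, a ring that also bears a methoxyphenyl group, and the vinyl carbons C1 and C4 sit side-on on Co5: `[CoH:5]<-1(<-[C-]#[O+])(<-[CH2:4]=[CH:1]1[C@H]1OC(=O)N[C@@H]1c1ccc(cc1)OC)(<-[C-]#[O+])<-[P:3](C)(C)C>>[Co:5](<-[C-]#[O+])([CH2:4][CH2:1][C@H]1OC(N[C@@H]1c1ccc(OC)cc1)=O)(<-[C-]#[O+])<-[P:3](C)(C)C`

What happens here is a hydride shift from cobalt to the inner carbon of a bound alkene. We mark H5 on Co5, C1 as the vinyl carbon attached to the ring, and C4 as the terminal carbon. The ligands of Co5 at the start include trimethylphosphine and two carbon monoxide ligands.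

The forecaster saw the drawing, the kind of step, the method and a note on the starting form, and no number. The forecaster reasoned that the strongly donating phosphine opposite H5 weakened and activated the Co5-H5 bond. It judged that the alkene first had to turn until C1 and C4 lay parallel to Co5-H5, and that this turn cost energy because back-donation favoured the initial orientation, though it mistakenly credited back-donation into the two carbon monoxide ligands rather than into the alkene itself. It reasoned further that the phosphine-rich metal held the alkene more tightly than a purely carbonyl-bearing cobalt, which added to the cost. It expected the hydride transfer itself to be easy, with the hydrogen sliding across to C1 while C4 tightened onto cobalt, and the ring substituent on C1 slowing this only slightly. It therefore expected a modest barrier, dominated by rotation plus sliding. It judged that the strong new carbon-hydrogen and cobalt-carbon bonds roughly paid for the lost alkene hold, leaving a mildly downhill step and a product probably helped by an agostic contact. It pictured a three-centred saddle point, early to central, with Co5-H5 stretched only slightly and C1-H5 still long.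

Behind both geometries and energies stands a neural network potential, OrbMol v2; OrbMol v2 approximates ωB97M-V/def2-TZVPD, and a small network trained at that level on similar steps corrected both geometries and energies. The complex was treated as a singlet throughout. The measure is gas-phase electronic energy, from the first minimum. The step demands a climb of 5.2 kcal/mol to the saddle point. One starting conformer stands behind the barrier. The guess for the barrier, 11.0 kcal/mol, came out 5.8 kcal/mol too high. The end lies 1.8 kcal/mol above the start, and we write down 3.4 kcal/mol for the reverse step. The forecast of -4.0 kcal/mol for end minus start turned out 5.8 kcal/mol too low. Electronic energies contain no zero-point energy, and a hydrogen moves in this step.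

Now we draw the moving hydrogen on the board, between Co5 and C1. C1-H5 forms, and Co5-H5 and Co5-C1 pass into an agostic contact. C1-H5 is 1.60 Å in the transition structure and 1.21 Å in the second minimum, and the guess of 1.70 Å for C1-H5 at the transition state lay 0.10 Å too long. Co5-H5 runs from 1.46 Å in the first minimum to 1.50 Å at the saddle and to 1.64 Å in the second minimum, and for Co5-H5 at the saddle the forecast was 1.55 Å, 0.05 Å too long. The angle Co5-H5-C1 measures 85° in the transition structure. Though it is not drawn, at the end H5 and C1 are still held by Co5, an agostic contact.

Next we turn to the carbon frame and the cobalt. In the first minimum Co5-C1 is 2.09 Å, at the saddle point 2.09 Å, in the second minimum 2.14 Å. Co5-C4 is 2.04 Å at the saddle point and 1.97 Å in the second minimum, and Co5-P3 goes from 2.23 Å in the first minimum to 2.17 Å at the saddle and to 2.14 Å in the second minimum. In the first minimum C1-C4 is 1.39 Å, at the saddle point 1.41 Å, in the second minimum 1.48 Å. At the start the alkene lies across the line from Co5 to H5, and at the transition state it is still partly turned. On Co5, P3 starts opposite H5, and at the end it still stands opposite H5. Forms with the ligands rearranged were not computed. No other reactive group of the molecule was tested. Only this one step of the cycle was computed. Which carbon ends on cobalt was set by the drawing and not found by the calculation.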